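Start with the groups at the reacting atoms, and read them off the reaction as drawn: `CC(=O)[N-:3][N+:4](C)=[CH2:8].CCO[C:2]#[CH:1]>>CCO[C:2]1=[CH:1][CH2:8][N:4](C)[N:3]1C(C)=O`. As drawn, from left to right, this step is a 1,3-dipolar cycloaddition of an azomethine imine to an alkyne. What sits on N3? An acetyl group, bonded through its carbonyl carbon, and N3 bears the formal negative charge. Its neighbour N4 bears the formal positive charge and a methyl group, and it is double-bonded to C8, a methylene end with two hydrogens. And the other molecule? You have an alkyne with the triple bond C1-C2: C2 carries an ethoxy group through its oxygen, and C1 carries one hydrogen. Which bonds change? C8-C1 forms, joining the methylene carbon to the alkyne carbon with the hydrogen, and N3-C2 forms, joining the acetyl-bearing nitrogen to the alkyne carbon with the ethoxy group. C8-N4 drops to a single bond. C1-C2 is a double bond in the product. What do you get? A five-membered ring of N3, N4, C8, C1 and C2, with neither formal charge left. As its zero a barrier has the separated molecules; the level is B3LYP-D3(BJ)/def2-SVP throughout, and the kind of energy is electronic; every structure stays as optimised in the gas phase; a solvent model changes the energy alone. The barrier of this step is 5.0 kcal/mol in the gas phase, 5.8 kcal/mol in a conductor-like polarizable continuum model of toluene; that makes a shift of +0.8 kcal/mol. Across the 187 steps counted in this class, the barrier shifts by a median of +1.7 kcal/mol, in eight of ten steps by +1.0 kcal/mol to +3.0 kcal/mol; this step, itself counted, lies below that span. Turning to a further step of this class, the class's rule gives that step's barrier in the conductor-like model of toluene as the one in the gas phase plus 1.7 kcal/mol, in most cases within 1.3 kcal/mol (so far does the span reach from its median); the margin speaks of the shift alone and leaves open whether the continuum model is right; more than half of the median shift is margin here (1.3 kcal/mol of 1.7 kcal/mol): the direction carries to a further step, the size much less so. Carried out on this step, the rule gives 5.0 kcal/mol plus 1.7 kcal/mol, that is 6.7 kcal/mol; in the conductor-like model of toluene the calculation finds 5.8 kcal/mol; the two lie 0.9 kcal/mol apart, inside the margin; without the 1.7 kcal/mol of the rule the gap is 0.8 kcal/mol, the smaller of the two: here the 1.7 kcal/mol takes the estimate further off; a step past the span's end nearer the median may still be inside the margin, which goes by the longer side.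

How often such an estimate holds was counted on some computed cases of the class; for further cases it may hold less often.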